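Look at the molecule on the board before anything changes: `CC(=C=O)C(C)C`, and with labels `C[CH:9]([C:6](C)=[C:4]=O)[CH3:3]`. It is a ketene. C4 is the central carbon of the cumulated unit, double-bonded to oxygen on one side and to C6 on the other. C6 carries a methyl group and C9. C9 is the branching carbon of an isopropyl group. It holds two methyl groups, and one of them is labelled C3.

An atom keeps its label through the whole chain. Among like atoms of a molecule, which one carries a label on is our convention, no finding. From the first structure to the last, by the labels: C3-C6 and C4-C9 are there at the end and were not at the start; C3-C9 was there at the start and is not at the end; C3-C4 forms and breaks again on the way.

What do you want to know now? Which molecule stands between the two ends of this chain of steps? How high is each barrier? How far has each changing bond come at each saddle point? Hold these questions; we take the steps one at a time.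

Now the first step. In step 1 C3-C4 forms and C3-C9 breaks. What does that mean on the drawing? The methyl group C3 is bonded to C9 in the reactant and to C4 in the product. The bond C4-C6 drops to a single bond, and C6-C9 rises to a double bond. The cumulated unit of the reactant is gone in the product, which reads `C/C=C(\C)C(C)=O`, or with labels `C/[CH:9]=[C:6](\C)[C:4](=O)[CH3:3]`. What kind of molecule is that? A ketone with a carbon-carbon double bond next to its carbonyl group, an enone. C4 holds the oxygen and the methyl group C3, C6 holds its own methyl group, and C9 holds one methyl group. You see chains on both sides of this step and a ring on neither. Which atoms take part at the saddle point? C3, C9, C6 and C4, and the reacting atoms form a ring of four atoms there.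

Ahead of the numbers, you need to know what kind of numbers they are.

What is given here are electronic energies, without zero-point or thermal corrections, at B3LYP-D3/TZVP in the gas phase, and a barrier counts from the molecule before its step, optimised on its own. The energies are the RGD1 data set's own, at B3LYP-D3/TZVP; the set tied each saddle point to its reaction by a trained classifier and reports no path followed from any of them at a DFT level; bond orders and charges are ours, at B3LYP-D3(BJ)/def2-SVP on its geometries. The data set lists step 1 in the opposite direction: there the side told here as the reactant is listed as the product, and the barrier told here is counted from the data set's own energies of the saddle point and of that side. Charges are IAO charges and bond orders are Wiberg bond orders in the IAO basis, at B3LYP-D3(BJ)/def2-SVP on the data set's geometries.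

How long are the bond that breaks and the bond that forms in that one picture? The optimised saddle point has C3-C9 at 2.23 Å and C3-C4 at 2.10 Å at the saddle point of step 1. And their bond orders? You find C3-C9 with a bond order of 0.41 and C3-C4 with a bond order of 0.42. The two other bonds of the four-atom ring show up as C4-C6 with a bond order of 1.42 and C6-C9 with a bond order of 1.28. How high is the barrier? The calculation gives a barrier of 73.6 kcal/mol for step 1. With it comes a reaction energy of -9.3 kcal/mol for step 1.

Turn to the second step, with the enone as its reactant. In step 2 C3-C6 and C4-C9 form and C3-C4 breaks. Take C3 by its label: in this reactant it is bonded to C4, in the product to C6. C4 and C9, which are linked only through C6 in the reactant, are bonded to each other in the product. C6-C9 drops to a single bond. The product reads `CC1C(=O)C1(C)C`, labelled `C[CH:9]1[C:4](=O)[C:6]1(C)[CH3:3]`. What has closed? A three-membered ring with a carbonyl group in it, a cyclopropanone. Its members are C4, C6 and C9. C6 now holds two methyl groups, one of them C3, and C9 holds one.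

At the saddle point of this second step the reacting atoms form a ring of four atoms. Two bonds form and one breaks; how long is each in this picture? The computed geometry shows C3-C6 at 2.03 Å and C4-C9 at 2.39 Å and C3-C4 at 2.15 Å at the saddle point of step 2. In bond orders you have C3-C6 with a bond order of 0.39, C4-C9 with a bond order of 0.22 and C3-C4 with a bond order of 0.34. Beside them stands C6-C9 with a bond order of 1.33. And the barrier? This time it comes out as a barrier of 96.6 kcal/mol for step 2. The step carries a reaction energy of 27.7 kcal/mol for step 2. The way back from the cyclopropanone meets a reverse barrier of 68.9 kcal/mol for step 2.

You have reached the last structure, and the two steps may now be laid side by side.

No number here says that a molecule would take this road. Each step stands in the data set as an entry of its own, and we have laid them end to end: one entry's product is the next entry's reactant, and its energies in the two entries agree within 0.05 kcal/mol.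

The opening pair of statements concerns the barriers, seen from the molecule in the middle and then over this whole road. The way on from the product of step 1, 96.6 kcal/mol to get over step 2's saddle point, is higher than the way back, 82.9 kcal/mol to get over step 1's. The largest barrier, 96.6 kcal/mol, is step 2's, and no rise to a later saddle point is larger: judged by electronic energy, step 2 is the slowest step of this chain.

The remaining statements concern heights: where this road ends, where its top lies, and how that top is put together. This chain ends 18.4 kcal/mol above the starting molecule. No point of this chain lies higher than the saddle point of step 2, 87.3 kcal/mol above the starting molecule. For that saddle point: the product of step 1 lies 9.3 kcal/mol below the starting molecule; step 2's barrier is 96.6 kcal/mol; so its saddle point lies 87.3 kcal/mol above the starting molecule.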